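`C[C:7]([O:3][C@H:1](c1ccc([N+](=O)[O-])cc1)[CH:5]=[CH2:2])=[CH2:6]`

How high is the barrier of this rearrangement with a 4-nitrophenyl ring on C1, and how high with a 2-furyl ring there?

Let us start with the drawings. The 4-nitrophenyl member is `C[C:7]([O:3][C@H:1](c1ccc([N+](=O)[O-])cc1)[CH:5]=[CH2:2])=[CH2:6]>>C[C:7](=[O:3])[CH2:6][CH2:2]/[CH:5]=[CH:1]\c1ccc([N+](=O)[O-])cc1`, and the 2-furyl member is `C[C:7]([O:3][C@@H:1](c1ccco1)[CH:5]=[CH2:2])=[CH2:6]>>C[C:7](=[O:3])[CH2:6][CH2:2]/[CH:5]=[CH:1]\c1ccco1`. Both carry the same numbered atoms, and the ring on C1 is the one thing that differs. C1 holds that ring, O3 and C5. In the reaction O3-C1 breaks, so the varied group stands on an atom that loses a bond. Read along the chain C6, C7, O3, C1, C5, C2 and you count six atoms. Between its two ends, C6-C2 forms. Along the chain, C7-O3 rises to a double bond and C1-C5 rises to a double bond, while C6-C7 drops to a single bond and C5-C2 drops to a single bond.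

From these structures the forecaster reasoned that C1 would be the most sensitive site of the rearrangement. It expected C1 to carry a share of positive character at the transition state. The forecaster thought a 2-furyl ring would push electron density toward that carbon and ease the loosening of O3-C1. A 4-nitrophenyl ring should do the opposite on this count, with the nitro group pulling density out of the ring. The forecaster concluded that the 2-furyl member would have the lower barrier, and it also guessed the size of the gap.

Now the energies: what follows is electronic energy at ωB97M-V/def2-TZVP on geometries from B3LYP-D3(BJ)/def2-SVP in the gas phase, with each barrier counted from the reactant at its lowest located minimum, wherever nothing else is named. On the order of the two members, the blind forecast that the 2-furyl member would have the lower barrier holds: the barrier in electronic energy above the reactant at its lowest located minimum at ωB97M-V/def2-TZVP//B3LYP-D3(BJ)/def2-SVP in the gas phase for the 2-furyl member, 30.6 kcal/mol, is lower than that for the 4-nitrophenyl member, 32.2 kcal/mol. The blind forecast of 2.5 kcal/mol for the gap by which the 2-furyl member would lie below the other, both barriers taken in electronic energy above the reactant at its lowest located minimum at ωB97M-V/def2-TZVP//B3LYP-D3(BJ)/def2-SVP in the gas phase, came out 0.9 kcal/mol too large, which counts as a hit. With the ring on C1 as the one change, the barrier in electronic energy above the reactant at its lowest located minimum at ωB97M-V/def2-TZVP//B3LYP-D3(BJ)/def2-SVP in the gas phase of the 4-nitrophenyl member lies 1.6 kcal/mol above that of the 2-furyl member.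

Next come the transition states. Bond orders are Wiberg bond orders in the IAO basis, at B3LYP-D3(BJ)/def2-SVP. The bond to ask about now is O3-C1, the one at the carbon that carries the ring. O3-C1 is further along than C6-C2 at the transition state of the 4-nitrophenyl member, and at the transition state of the 2-furyl member, O3-C1 is further along than C6-C2. Set member against member, the two members are about the same in the mean share of their change in bond order that the two forming and breaking bonds have made, the share of its change in bond order that C6-C2 has made and the share of its change in bond order that O3-C1 has made, all at the transition state. On how evenly the bonds change, the synchronicity at the transition state of the 4-nitrophenyl member, 0.67, is larger than that at the transition state of the 2-furyl member, 0.57.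

Each path ends at a ketone, and the reaction energy in electronic energy between the reactant and the product, each at its lowest located minimum at ωB97M-V/def2-TZVP//B3LYP-D3(BJ)/def2-SVP in the gas phase for the 2-furyl member, -24.1 kcal/mol, is lower than that for the 4-nitrophenyl member, -21.0 kcal/mol. One more pair of barriers can stand beside the first, for you to weigh: the barrier in electronic energy above the reactant at its lowest located minimum at B3LYP-D3(BJ)/def2-SVP in the gas phase for the 2-furyl member, 21.8 kcal/mol, is lower than that for the 4-nitrophenyl member, 25.0 kcal/mol.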